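The diene `[CH2:4]=[CH:7][C:2](=[CH2:8])F` carries a fluoro group on C2, and the diene `[CH2:4]=[CH:7][C:2](=[CH2:8])C` carries a methyl group on the same carbon. Both meet `[CH2:3]=[CH:1]C(=O)OC`, whose ester group sits on C1. The new bonds are C4-C3 and C8-C1, and they close a ring of six carbons. C2 forms no new bond itself; it stands next to C8, the methylene end that must bond to the ester-bearing C1. Nothing else differs between the two reactions.

What can the structures alone suggest about the barrier? The forecaster reasoned that the barrier would depend on how well the diene could donate to its partner. It thought that a methyl group would be a mild donor and would raise the filled orbital of the diene. It reasoned that fluorine would give through its lone pairs but would also pull the filled orbitals down through its strong inductive withdrawal. The forecaster judged that this downward pull would matter more. The forecaster concluded that the methyl member would have the lower barrier by a clear margin.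

Energies are given in electronic energy at ωB97M-V/def2-TZVP//B3LYP-D3(BJ)/def2-SVP in the gas phase, unless something else is named, and a barrier is counted from the separated molecules. On the order of the two members: the blind forecast that the methyl member would have the lower barrier holds: the barrier in electronic energy above the separated molecules at ωB97M-V/def2-TZVP//B3LYP-D3(BJ)/def2-SVP in the gas phase for the fluoro member, 18.2 kcal/mol, is higher than that for the methyl member, 17.1 kcal/mol. And how wide is the gap? The barrier in electronic energy above the separated molecules at ωB97M-V/def2-TZVP//B3LYP-D3(BJ)/def2-SVP in the gas phase of the fluoro member lies 1.1 kcal/mol above that of the methyl member. As for that width, the blind forecast of 1.5 kcal/mol for the gap by which the methyl member would lie below the other, both barriers taken in electronic energy above the separated molecules at ωB97M-V/def2-TZVP//B3LYP-D3(BJ)/def2-SVP in the gas phase, came out 0.4 kcal/mol too large, which counts as a hit.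

The transition states still have to be looked at, one member and one bond at a time. The group stands next to C8. The bond to ask about now is C8-C1, along with its partner C4-C3. In the optimised structure, C8-C1 at the transition state of the fluoro member, 2.42 Å, is longer than C4-C3, 2.11 Å. Turning to the other diene, C4-C3 at the transition state of the methyl member, 2.11 Å, is shorter than C8-C1, 2.42 Å.

Do distances alone say how far each bond has come? Bond orders are needed as well, and the bond orders are of Wiberg's kind, in the IAO basis, at B3LYP-D3(BJ)/def2-SVP. C4-C3 is further along than C8-C1 at the transition state of the methyl member. Setting the two side by side, the two members are about the same in the C4-C3 distance, the C8-C1 distance, the share of its change in bond order that C4-C3 has made and the share of its change in bond order that C8-C1 has made, all at the transition state. And where on the path does this point lie? The transition state is early in both members.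

Where does the step end? In the calculation, the reaction energy in electronic energy between the separate, relaxed molecules of the two sides at ωB97M-V/def2-TZVP//B3LYP-D3(BJ)/def2-SVP in the gas phase for the methyl member, -46.8 kcal/mol, and that for the fluoro member, -46.8 kcal/mol, are about the same. Does the ordering of the barriers hang on the method used for the energy? The barrier in electronic energy above the separated molecules at B3LYP-D3(BJ)/def2-SVP in the gas phase for the methyl member, 9.6 kcal/mol, is lower than that for the fluoro member, 11.2 kcal/mol.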